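In `CO[CH2:2][C@H:1](C)[O:6][C:9](SC)=[S:5]>>CO/[CH:2]=[CH:1]\C.CS[C:9](=[O:6])[SH:5]`, C2 carries a methoxy group and H2, its neighbour C1 carries a methyl group and O6, and O6 is joined to C9, which bears the thiocarbonyl sulfur S5 and a methylthio group. As drawn, from left to right, this step is a Chugaev elimination. The drawn change is plain: H2-S5 forms, H2-C2 breaks and C1-O6 breaks. C2-C1 rises to a double bond, O6-C9 rises to a double bond and C9-S5 drops to a single bond. At the transition state the reacting atoms form a ring of six atoms.

The forecaster reasoned that the soft thiocarbonyl sulfur should accept hydrogen readily and that O6-C9 should convert easily into a strong carbonyl. The forecaster expected the methoxy oxygen on C2 to ease the step somewhat by stabilising positive character there. It reasoned that the secondary centre C1 should give up O6 a bit more willingly. The forecaster judged that the strong carbonyl and the two released fragments would leave the step uphill, though forming a strong carbonyl in fact works the other way and favours the products.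

For the numbers, the level is ωB97M-V/def2-TZVP//B3LYP-D3(BJ)/def2-SVP in the gas phase and the energies are given in electronic energy, unless something else is named; a barrier is counted from the reactant at its lowest located minimum. The calculation finds a barrier in electronic energy above the reactant at its lowest located minimum at ωB97M-V/def2-TZVP//B3LYP-D3(BJ)/def2-SVP in the gas phase that comes to 42.9 kcal/mol. The blind forecast of 33.0 kcal/mol for the barrier in electronic energy above the reactant at its lowest located minimum at ωB97M-V/def2-TZVP//B3LYP-D3(BJ)/def2-SVP in the gas phase came out 9.9 kcal/mol too low.

The same saddle point carries other numbers in other kinds of energy. Zero-point motion brings the next figure, a barrier in electronic energy with zero-point energy above the reactant at its lowest located minimum at ωB97M-V/def2-TZVP//B3LYP-D3(BJ)/def2-SVP in the gas phase that comes to 38.3 kcal/mol. The enthalpy stands as a barrier in enthalpy above the reactant at its lowest located minimum at ωB97M-V/def2-TZVP//B3LYP-D3(BJ)/def2-SVP in the gas phase that comes to 38.7 kcal/mol. The free energy comes as a barrier in free energy (harmonic, 1 atm) above the reactant at its lowest located minimum at ωB97M-V/def2-TZVP//B3LYP-D3(BJ)/def2-SVP in the gas phase that comes to 37.6 kcal/mol, and the change of standard state gives a barrier in free energy (harmonic, 1 M) above the reactant at its lowest located minimum at ωB97M-V/def2-TZVP//B3LYP-D3(BJ)/def2-SVP in the gas phase that comes to 37.6 kcal/mol. The treatment of low modes after Grimme places each vibration's entropy between that of a harmonic oscillator and that of a free rotor, closer to the rotor the softer the vibration, while zero-point energy and enthalpy stay harmonic. This treatment yields a barrier in free energy (low modes after Grimme, 1 atm) above the reactant at its lowest located minimum at ωB97M-V/def2-TZVP//B3LYP-D3(BJ)/def2-SVP in the gas phase that comes to 37.9 kcal/mol, and the other standard state yields a barrier in free energy (low modes after Grimme, 1 M) above the reactant at its lowest located minimum at ωB97M-V/def2-TZVP//B3LYP-D3(BJ)/def2-SVP in the gas phase that comes to 37.9 kcal/mol.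

The level of theory is the next variable. On the geometries optimised at B3LYP-D3(BJ)/def2-SVP, the saddle point's and those of the minima on both sides, the barrier in electronic energy above the reactant at its lowest located minimum in the gas phase comes to 36.6 kcal/mol at B3LYP-D3(BJ)/def2-SVP, 37.4 kcal/mol at B3LYP-D3(BJ)/6-31G(d), 34.6 kcal/mol at B3LYP-D3(BJ)/def2-TZVP, 41.3 kcal/mol at ωB97X-D/def2-TZVP and 42.9 kcal/mol at ωB97M-V/def2-TZVP. For the two basis sets, in electronic energy in the gas phase, the change from B3LYP-D3(BJ)/def2-SVP to B3LYP-D3(BJ)/6-31G(d)//B3LYP-D3(BJ)/def2-SVP moves the barrier, counted from the reactant at its lowest located minimum, by 0.8 kcal/mol, which counts as about the same, and in electronic energy in the gas phase, the change from B3LYP-D3(BJ)/def2-SVP to B3LYP-D3(BJ)/def2-TZVP//B3LYP-D3(BJ)/def2-SVP lowers the barrier, counted from the reactant at its lowest located minimum, by 2.0 kcal/mol. With another functional and basis, in electronic energy in the gas phase, the change from B3LYP-D3(BJ)/def2-SVP to ωB97X-D/def2-TZVP//B3LYP-D3(BJ)/def2-SVP raises the barrier, counted from the reactant at its lowest located minimum, by 4.7 kcal/mol.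

A surrounding continuum is the last variable. For acetonitrile, going from the gas phase to a conductor-like polarizable continuum model of acetonitrile at B3LYP-D3(BJ)/def2-SVP, in electronic energy, lowers the barrier, counted from the reactant at its lowest located minimum, by 2.5 kcal/mol, and going from the gas phase to the SMD (solvation model based on density) continuum model of acetonitrile at B3LYP-D3(BJ)/def2-SVP, in electronic energy, lowers the barrier, counted from the reactant at its lowest located minimum, by 2.4 kcal/mol. For toluene, going from the gas phase to a conductor-like polarizable continuum model of toluene at B3LYP-D3(BJ)/def2-SVP, in electronic energy, lowers the barrier, counted from the reactant at its lowest located minimum, by 1.3 kcal/mol, and going from the gas phase to the SMD (solvation model based on density) continuum model of toluene at B3LYP-D3(BJ)/def2-SVP, in electronic energy, moves the barrier, counted from the reactant at its lowest located minimum, by 1.0 kcal/mol, which counts as about the same.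

What remains is where the step leads. The path has a reaction energy of -1.0 kcal/mol in electronic energy between the minima at the two ends of the path at ωB97M-V/def2-TZVP//B3LYP-D3(BJ)/def2-SVP in the gas phase. The same path has a reaction energy of -2.4 kcal/mol in electronic energy between the minima at the two ends of the path at B3LYP-D3(BJ)/def2-SVP in the gas phase. The step has a reaction energy of 10.9 kcal/mol in electronic energy between the separate, relaxed molecules of the two sides at ωB97M-V/def2-TZVP//B3LYP-D3(BJ)/def2-SVP in the gas phase. The blind forecast of 4.0 kcal/mol for the reaction energy in electronic energy between the separate, relaxed molecules of the two sides at ωB97M-V/def2-TZVP//B3LYP-D3(BJ)/def2-SVP in the gas phase came out 6.9 kcal/mol too low.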